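How close can someone get to this transition state from the drawn structures alone?

Let us start with what the forecaster had in front of it. It could see the two molecules, the bonds that change, the level, the medium and the question; it could see no number from the calculation. The step it looked at is this: `FC(F)[CH2:4][OH:1].CC(=O)OC[C:8](C(F)F)=[O:7]>>FC(F)[CH:4]=[O:1].CC(=O)OC[C@H:8](C(F)F)[OH:7]`. The step drawn here, read from left to right, is an uncatalysed transfer of two hydrogens from an alcohol to a carbonyl group. Partner A is `[OH:1][CH2:4]C(F)F`, which bears O1, H1, C4 and H4, and partner B is `CC(=O)OC[C:8](=[O:7])C(F)F`, which bears O7 and C8.

Read the drawing with me, slowly. H4 stands on C4, the carbon that also bears O1, and H1 stands on O1. In partner B, C8 carries O7 as a carbonyl group, and it is also joined to a difluoromethyl group and to the methylene end that leads to the ester group. Partner A has a difluoromethyl group too, on C4. H4 moves from C4 to C8, and H1 moves from O1 to O7. H4-C4 and O1-H1 break, and H4-C8 and H1-O7 form. In the drawing C4-O1 rises to a double bond, and C8-O7 drops to a single bond. The right-hand side holds `[O:1]=[CH:4]C(F)F`, where C4 is a carbonyl carbon, and `CC(=O)OC[C@@H:8]([OH:7])C(F)F`, where C8 bears the former H4 and a hydroxyl group made of O7 and the former H1. The ester group and both difluoromethyl groups stay as drawn.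

Now follow the forecaster's reasoning. The forecaster reasoned that the difluoromethyl groups would destabilise the forming aldehyde and the consumed ketone alike. It concluded that the exchange would be close to thermoneutral. The forecaster argued that no metal or acid would organise the cycle. The carbonyl group would have to pyramidalize, and the hydrogen on C4 would have to be pulled away before charge could flow. The forecaster inferred that this distortion would fix the height of the barrier. The forecaster reasoned that a transfer close to thermoneutral should have its transition state midway along the path. It expected H4-C4 to be stretched at that point, and it expected O1-H1 to be stretched by less.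

Now to the calculation. Here the level is ωB97M-V/def2-TZVP//B3LYP-D3(BJ)/def2-SVP in the gas phase, energies are told in electronic energy and a barrier is measured from the complex of the two partners, save where something else is named. Take the height of the climb first. One set of structures, the saddle point and the minima on both sides as optimised at B3LYP-D3(BJ)/def2-SVP, gives a barrier in electronic energy above the complex of the two partners in the gas phase of 28.9 kcal/mol at B3LYP-D3(BJ)/def2-SVP, 33.7 kcal/mol at B3LYP/6-31G(d), 33.9 kcal/mol at M06-2X/def2-TZVP, 34.8 kcal/mol at ωB97X-D/6-311+G(d,p) and 35.7 kcal/mol at ωB97M-V/def2-TZVP. The blind forecast of 33.0 kcal/mol for the barrier in electronic energy above the complex of the two partners at ωB97M-V/def2-TZVP//B3LYP-D3(BJ)/def2-SVP in the gas phase lies 2.7 kcal/mol under the calculated value.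

Then come the two bonds that break. The carbon-hydrogen bond on partner A runs from an H4-C4 distance of 1.11 Å at the reactant end of the path to an H4-C4 distance of 1.34 Å at the transition state. The forecast of 1.35 Å for H4-C4 is 0.01 Å longer than the calculated value and counts as a hit. The hydroxyl bond of partner A runs from an O1-H1 distance of 0.97 Å at the reactant end of the path to an O1-H1 distance of 1.19 Å at the transition state. The forecast of 1.15 Å for O1-H1 is 0.04 Å shorter than the calculated value and counts as a hit.

On the receiving side, the two bonds that form stand at an H4-C8 distance of 1.35 Å and an H1-O7 distance of 1.19 Å. The finished bonds come to an H4-C8 distance of 1.10 Å at the product end of the path and an H1-O7 distance of 0.97 Å.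

To say how far each bond has come, one convention is needed: by bond order is meant the Wiberg bond order in the IAO basis, by charge the IAO charge, at B3LYP-D3(BJ)/def2-SVP. Between the partners, partner A has given up 0.22 e of charge at the transition state, and partner B has taken up 0.22 e of charge at the transition state. On the orbital side, the gap from the HOMO of partner A to the LUMO of partner B at B3LYP-D3(BJ)/def2-SVP, 6.2 eV, is smaller than the gap from the HOMO of partner B to the LUMO of partner A at B3LYP-D3(BJ)/def2-SVP, 9.0 eV. Bond by bond, the bond order of H4-C4 at the transition state, 0.46, and that of O1-H1, 0.44, are about the same, and the bond order of H4-C8 at the transition state, 0.45, and that of H1-O7, 0.43, are about the same. Along the path H4-C4 and O1-H1 change together, and along the path H1-O7 and H4-C8 change together. The path has a single stage. On average the four forming and breaking bonds stand at 50% of their change in bond order at the transition state. The blind forecast that the transition state would be central holds: this is a central transition state.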